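`C[C:4](=[CH2:7])[N:6]([OH:5])[NH:8]N`

Let us begin with the bonds themselves. C7-H5 forms and N8-C4 forms, while O5-H5 breaks and N6-N8 breaks. We draw the reactant as `C[C:4](=[CH2:7])[N:6]([OH:5])[NH:8]N` and the product as `C[C:4]([CH3:7])([N:6]=[O:5])[NH:8]N`. In the reactant, C4 carries a methyl group, the methylene carbon C7 and the nitrogen N6. N6 in turn holds the hydroxyl oxygen O5 and the hydrazine nitrogen N8. In the product, the former H5 sits on C7, which is now a methyl carbon, and N8 is attached to C4. N6 stays on C4 throughout. Along the way N6-O5 rises to a double bond, and C4-C7 drops to a single bond. At the saddle point the reacting atoms form a ring of six atoms.

We have a hydrogen crossing over and a nitrogen shifting from one neighbour to the next, all in the same step. How high is the barrier for that? And how does the number depend on the level at which we ask?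

Before any energy goes on the board, we fix our convention: unless something else is named, an energy here is an electronic energy at B3LYP-D3(BJ)/def2-SVP in the gas phase, and a barrier is counted from the minimum at the reactant end of the path. The saddle point and the minima on both sides of it were optimised at that level, and every other level is a single point on those geometries.

For the climb out of the reactant minimum the calculation gives a barrier in electronic energy above the minimum at the reactant end of the path at B3LYP-D3(BJ)/def2-SVP in the gas phase that comes to 56.3 kcal/mol. For the other end of the path we write down a reaction energy of -10.3 kcal/mol in electronic energy between the minima at the two ends of the path at B3LYP-D3(BJ)/def2-SVP in the gas phase.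

We move on to the second entry on the board. There we find a barrier in electronic energy above the minimum at the reactant end of the path at B3LYP/def2-SVP//B3LYP-D3(BJ)/def2-SVP in the gas phase that comes to 57.1 kcal/mol. Setting these two entries side by side, at B3LYP-D3(BJ)/def2-SVP, in electronic energy, the D3(BJ) dispersion term moves the barrier, counted from the minimum at the reactant end of the path, by 0.8 kcal/mol, which counts as about the same.

Next on the board comes a barrier in electronic energy above the minimum at the reactant end of the path at M06-2X/def2-TZVP//B3LYP-D3(BJ)/def2-SVP in the gas phase that comes to 57.8 kcal/mol. Set against the geometry's own level, in electronic energy in the gas phase, the change from B3LYP-D3(BJ)/def2-SVP to M06-2X/def2-TZVP//B3LYP-D3(BJ)/def2-SVP raises the barrier, counted from the minimum at the reactant end of the path, by 1.5 kcal/mol. The reaction energy here appears as a reaction energy of -9.9 kcal/mol in electronic energy between the minima at the two ends of the path at M06-2X/def2-TZVP//B3LYP-D3(BJ)/def2-SVP in the gas phase.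

The final entry is a barrier in electronic energy above the minimum at the reactant end of the path at ωB97M-V/def2-TZVP//B3LYP-D3(BJ)/def2-SVP in the gas phase that comes to 56.6 kcal/mol. With it we note a reaction energy of -11.6 kcal/mol in electronic energy between the minima at the two ends of the path at ωB97M-V/def2-TZVP//B3LYP-D3(BJ)/def2-SVP in the gas phase. Against our starting value, in electronic energy in the gas phase, the change from B3LYP-D3(BJ)/def2-SVP to ωB97M-V/def2-TZVP//B3LYP-D3(BJ)/def2-SVP moves the barrier, counted from the minimum at the reactant end of the path, by 0.3 kcal/mol, which counts as about the same.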